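Start with the structures as drawn. The ylide `C/[N+:3]([CH2-:1])=[CH:9]\C#N` carries a methyl group on N3, a bare methylene end at C1 and a cyano group on C9. The alkyne of the bromo member is `C[C:2]#[C:7]Br`, with a methyl group on C2 and the bromine atom on C7. In the trifluoromethyl member the alkyne is `C[C:2]#[C:7]C(F)(F)F`, and the ylide is the same molecule. The one change sits directly on C7, an atom that receives a new bond. C9-C7 forms and C1-C2 forms, which closes a five-membered ring, as in `CC1=C(Br)[C@@H](C#N)N(C)C1` and `CC1=C(C(F)(F)F)[C@@H](C#N)N(C)C1`. The varied group ends up next to the carbon that bears the cyano group.

From the structures alone, the forecaster reasoned that electron density would flow from the ylide into the alkyne. It reasoned that the question would come down to how strongly the group on C7 pulls density out of the triple bond. The forecaster judged the trifluoromethyl group to be a strong acceptor that should make C2 the receiving end for C1. The forecaster thought bromine would pull only weakly and would hand some lone-pair density back. It reasoned that the size of the group on C7 should count for little beside this. The forecaster expected the trifluoromethyl member to have the lower barrier.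

A word on conventions: unless something else is named, an energy here is an electronic energy at ωB97M-V/def2-TZVP on geometries from B3LYP-D3(BJ)/def2-SVP in the gas phase, and a barrier is counted from the complex of the two partners. The blind forecast that the trifluoromethyl member would have the lower barrier holds: the barrier in electronic energy above the complex of the two partners at ωB97M-V/def2-TZVP//B3LYP-D3(BJ)/def2-SVP in the gas phase for the bromo member, 8.2 kcal/mol, is higher than that for the trifluoromethyl member, 4.6 kcal/mol. On the size of the difference, the blind forecast of 3.0 kcal/mol for the gap by which the trifluoromethyl member would lie below the other, both barriers taken in electronic energy above the complex of the two partners at ωB97M-V/def2-TZVP//B3LYP-D3(BJ)/def2-SVP in the gas phase, came out 0.6 kcal/mol too small, which counts as a hit. In the calculation, the barrier in electronic energy above the complex of the two partners at ωB97M-V/def2-TZVP//B3LYP-D3(BJ)/def2-SVP in the gas phase of the trifluoromethyl member lies 3.6 kcal/mol below that of the bromo member.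

Now the two transition states, bond by bond, beginning at the carbon that carries the changed group. For what follows, the bond orders are of Wiberg's kind, in the IAO basis, at B3LYP-D3(BJ)/def2-SVP. According to the computed geometry, C1-C2 at the transition state of the bromo member, 2.46 Å, is shorter than C9-C7, 2.51 Å, and at the transition state of the bromo member, C1-C2 and C9-C7 are about equally far along. Turning to the other alkyne, C9-C7 at the transition state of the trifluoromethyl member, 2.50 Å, is longer than C1-C2, 2.45 Å, and at the transition state of the trifluoromethyl member, C1-C2 and C9-C7 are about equally far along. Set side by side, the two members are about the same in the C9-C7 distance, the C1-C2 distance, the mean share of their change in bond order that the two forming bonds have made and the synchronicity, all at the transition state. As for the place on the path, the transition state is early in both members.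

What remains is where each step ends. At the ring products, the reaction energy in electronic energy between the minima at the two ends of the path at ωB97M-V/def2-TZVP//B3LYP-D3(BJ)/def2-SVP in the gas phase for the bromo member, -78.7 kcal/mol, is lower than that for the trifluoromethyl member, -72.1 kcal/mol.

The geometry's own method gives barriers as well. The bromo member shows a 6.9 kcal/mol barrier in electronic energy above the complex of the two partners at B3LYP-D3(BJ)/def2-SVP in the gas phase for the bromo member. Its partner shows a 4.1 kcal/mol barrier in electronic energy above the complex of the two partners at B3LYP-D3(BJ)/def2-SVP in the gas phase for the trifluoromethyl member.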